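`O=C(c1c(Cn2cncn2)[c:4](-[c:8]2ccc(Br)cc2)[n:1](-[c:3]2[c:6]([Cl:5])cc(Cl)c[cH:9]2)[n:7]1)N1CCCCCC1`

A: Start with the bond N1-C3, the single link from the pyrazole ring to the dichlorophenyl ring. Here is the whole molecule, with its start and end drawn alike: `O=C(c1c(Cn2cncn2)[c:4](-[c:8]2ccc(Br)cc2)[n:1](-[c:3]2[c:6]([Cl:5])cc(Cl)c[cH:9]2)[n:7]1)N1CCCCCC1`

B: The pyrazole also carries a bromophenyl group on C4, a triazolylmethyl arm on the next ring carbon, and, on the carbon beyond that, a carbonyl group tied to the nitrogen of a seven-membered saturated ring. The turn about N1-C3 is the whole event. The step is the passage of two joined aromatic rings through one plane.

A: Which atoms stand around that axis, and how do they meet?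

B: Of the four atoms beside the axis, C6 bears a chlorine, C9 bears a hydrogen, C4 bears an aryl ring and N7 is bare. In the flat form C4 lines up with C9, and N7 with C6.

A: The source of geometries and energies is the neural network potential OrbMol v2. A blind forecast came first, drawn from the structure and the motion alone.

B: The forecaster took this flat form as the less crowded of the two, with the chlorine beside the small nitrogen and H9 beside the aryl-bearing carbon. Even so, the forecaster counted penalties: the lone pairs of Cl5 pressed against the lone pair of N7, an electrostatic cost more than a steric one, and H9 ran into C8, the ipso carbon of the bromophenyl group. That group seemed unable to escape, for the neighbouring triazolylmethyl arm held it strongly out of the pyrazole plane. The forecaster pictured it standing upright in the transition state, with H9 pressing on its face while the angles at N1 and C4 splayed outward. Flattening also gave up the favourable offset contact between the neighbouring aryl rings and gained only modest conjugation in return. The forecaster settled on a clearly twisted start, short of perpendicular, and a moderate barrier, well below what another ortho substituent or the opposite flat form would give.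

A: What did the calculation give for the energy?

B: All is gas phase and electronic energy, with the starting minimum as the zero. The path from the starting form crosses an 11.9 kcal/mol barrier. Only one starting conformer was followed.

A: How did the forecast fare on that barrier?

B: On the barrier the forecaster said 7.5 kcal/mol, which is 4.4 kcal/mol too low.

A: Where does the step finish?

B: The step ends 1.6 kcal/mol above its start. It also carries a barrier of 10.3 kcal/mol for the way back.

A: How does the angle about the axis run along the path?

B: In the starting form the twist about N1-C3 is about 70°, at the top of the barrier 0°, in the final form about 75°. The guess for the twist at the start, 62°, lay about 8° too narrow.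

A: What happens to the axis itself and to its neighbouring angle?

B: N1-C3 goes from 1.42 Å in the starting form to 1.43 Å at the top of the barrier and to 1.42 Å in the final form. The angle N7-N1-C3 goes from 120° in the starting form to 119° at the top of the barrier and to 120° in the final form.

A: Which atoms meet at the top, edge by edge?

B: On the edge where C4 faces C9, the closest contact at the top of the barrier is C8···H9 at 2.20 Å. Where N7 passes C6, the nearest approach is N7···Cl5 at 2.83 Å.

A: What stands behind these geometries?

B: The potential's training target was ωB97M-V/def2-TZVPD, which it reproduces approximately.

A: Does the bromophenyl group stay still while the rings pass?

B: C4-C8 turns as well on the way. The dihedral angle C4-N1-C3-C6 is 180° at the top of the barrier.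

A: And the passage through the other edge?

B: The passage with C4 facing C6 was not computed.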